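The bonds at stake in `COc1ccccc1CC[S@H+:9][SiH2-:8]>>COc1ccccc1CC[S:9][SiH3:8]` are two: S9-H9 breaks and Si8-H9 forms. The step drawn here, read from left to right, is a shift of a hydrogen from sulfur to silicon in the Lewis adduct of a silylene with a single thiol molecule, the second half of the insertion into the S-H bond, computed in the gas phase. As drawn on the left, S9 carries H9, Si8 and a two-carbon chain that leads to a benzene ring with a methoxy group, and the sulfur bears a formal positive charge. Si8 bears a formal negative charge and two further hydrogens. On the right, both atoms are neutral, S9 and Si8 are still bonded to each other, and the chain and the ring are drawn unchanged. H9 thus moves between two neighbouring atoms.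

How high is the saddle point on the way from S9 to Si8? Does its height remain one number when the bare electronic energy gives way to other kinds of energy? And from which minimum is the climb counted?

Unless something else is named, barriers are counted from the reactant at its lowest located minimum and given in electronic energy, in the gas phase, at ωB97M-V/def2-TZVP//B3LYP-D3(BJ)/def2-SVP. The saddle point stands at a 22.8 kcal/mol barrier in electronic energy above the reactant at its lowest located minimum at ωB97M-V/def2-TZVP//B3LYP-D3(BJ)/def2-SVP in the gas phase.

The passage through the kinds of energy starts with zero-point energy: going from electronic energy to electronic energy with zero-point energy at B3LYP-D3(BJ)/def2-SVP in the gas phase lowers the barrier, counted from the reactant at its lowest located minimum, by 2.2 kcal/mol. The barrier of this kind comes to a 20.6 kcal/mol barrier in electronic energy with zero-point energy above the reactant at its lowest located minimum at ωB97M-V/def2-TZVP//B3LYP-D3(BJ)/def2-SVP in the gas phase. Enthalpy is the next kind: going from electronic energy to enthalpy at B3LYP-D3(BJ)/def2-SVP in the gas phase lowers the barrier, counted from the reactant at its lowest located minimum, by 2.2 kcal/mol. Its count appears as a 20.6 kcal/mol barrier in enthalpy above the reactant at its lowest located minimum at ωB97M-V/def2-TZVP//B3LYP-D3(BJ)/def2-SVP in the gas phase. Free energy comes next, with every vibration treated as harmonic: going from electronic energy to free energy (harmonic, 1 atm) at B3LYP-D3(BJ)/def2-SVP in the gas phase lowers the barrier, counted from the reactant at its lowest located minimum, by 3.0 kcal/mol. The saddle point then has a 19.8 kcal/mol barrier in free energy (harmonic, 1 atm) above the reactant at its lowest located minimum at ωB97M-V/def2-TZVP//B3LYP-D3(BJ)/def2-SVP in the gas phase.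

The treatment of low modes after Grimme gives each vibration an entropy between that of a harmonic oscillator and that of a free rotor, the closer to the rotor the softer the vibration, while zero-point energy and enthalpy stay harmonic. With this treatment, going from electronic energy to free energy (low modes after Grimme, 1 atm) at B3LYP-D3(BJ)/def2-SVP in the gas phase lowers the barrier, counted from the reactant at its lowest located minimum, by 2.5 kcal/mol. The corresponding count is a 20.3 kcal/mol barrier in free energy (low modes after Grimme, 1 atm) above the reactant at its lowest located minimum at ωB97M-V/def2-TZVP//B3LYP-D3(BJ)/def2-SVP in the gas phase.

The standard state is the final setting. The harmonic treatment then comes out with a 19.8 kcal/mol barrier in free energy (harmonic, 1 M) above the reactant at its lowest located minimum at ωB97M-V/def2-TZVP//B3LYP-D3(BJ)/def2-SVP in the gas phase. The treatment after Grimme comes out with a 20.3 kcal/mol barrier in free energy (low modes after Grimme, 1 M) above the reactant at its lowest located minimum at ωB97M-V/def2-TZVP//B3LYP-D3(BJ)/def2-SVP in the gas phase.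

The starting point of the count is a separate matter. The path itself begins at a minimum of its own. For this minimum the calculation gives a 19.6 kcal/mol barrier in electronic energy above the minimum at the reactant end of the path at ωB97M-V/def2-TZVP//B3LYP-D3(BJ)/def2-SVP in the gas phase.

Where does the step lead? Its end is the neutral product `COc1ccccc1CCS[SiH3]`. The step has a -43.9 kcal/mol reaction energy in electronic energy between the minima at the two ends of the path at B3LYP-D3(BJ)/def2-SVP in the gas phase. It also shows a -45.5 kcal/mol reaction energy in electronic energy between the minima at the two ends of the path at ωB97M-V/def2-TZVP//B3LYP-D3(BJ)/def2-SVP in the gas phase.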